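A: The structures come first: `C[C@:7]12C[C@@H](Cc3ccccc3)[C@H:2]([N:6]=[N:8]1)[N:9]=[N:1]2>>C[C:7]1=[N:8][N:6]=[CH:2][C@H](Cc2ccccc2)C1.[N:9]#[N:1]`. The forecaster thought first of the driving force, which should be enormous: two weak carbon-nitrogen bonds would be traded for dinitrogen and a conjugated ring.

B: Read me the drawing before we go on.

A: C7 carries the methyl group and C2 a hydrogen, and these two atoms are the bridgeheads. Three bridges of two atoms each join them: N1 and N9, N8 and N6, and a pair of carbons with the benzyl group on the one next to C2.

B: Which bonds change?

A: C7-N1 and N9-C2 break, and N1 and N9 leave as dinitrogen. C7-N8 and C2-N6 each rise to a double bond, N1-N9 rises to a triple bond, and N6-N8 drops to a single bond. What remains is a six-membered ring with the methyl group and the benzyl group still on it. The step drawn here, read from left to right, is a retro-Diels-Alder loss of dinitrogen from the bridged adduct of an azine and an alkene or allene.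

B: How high a barrier did the forecaster have in mind?

A: The forecaster judged that expelling dinitrogen from an azo bridge should be among the easiest steps of this family. It expected a low barrier for a pericyclic process, below that of an all-carbon relative.

B: And the look of the transition state?

A: The forecaster reasoned that a step this strongly downhill should pass an early transition state. Both breaking bonds should be stretched only moderately there, each short of full cleavage.

B: Would the two bonds stretch alike?

A: The forecaster argued that they would differ. Quaternary C7 should bear the partial positive and radical-like character of a carbon losing a bond better than tertiary C2 would. It expected C7-N1 to be somewhat the longer of the two at the transition state.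

B: Then to the calculation. On what terms do we read it?

A: For everything that comes, unless something else is named, an energy here is an electronic energy at ωB97M-V/def2-TZVP on geometries from B3LYP-D3(BJ)/def2-SVP in the gas phase and a barrier is counted from the minimum at the reactant end of the path.

B: Does a surrounding medium move the height at all?

A: Start with the polar solvent: at B3LYP-D3(BJ)/def2-SVP, in electronic energy, the SMD (solvation model based on density) continuum model of acetonitrile in place of the gas phase moves the barrier, counted from the reactant at its lowest located minimum, by 0.2 kcal/mol: the two values count as about the same. In the same way, at B3LYP-D3(BJ)/def2-SVP, in electronic energy, the SMD (solvation model based on density) continuum model of toluene in place of the gas phase moves the barrier, counted from the reactant at its lowest located minimum, by 0.0 kcal/mol: the two values count as about the same.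

B: And the height itself, with the functionals side by side?

A: On the geometries optimised at B3LYP-D3(BJ)/def2-SVP, the saddle point's and those of the minima on both sides, the barrier in electronic energy above the minimum at the reactant end of the path in the gas phase comes to 9.9 kcal/mol at B3LYP-D3(BJ)/def2-SVP, 8.7 kcal/mol at B3LYP-D3(BJ)/def2-TZVP, 13.4 kcal/mol at ωB97X-D/6-311+G(d,p), 13.2 kcal/mol at ωB97X-D/def2-TZVP and 13.0 kcal/mol at ωB97M-V/def2-TZVP. The blind forecast of 22.0 kcal/mol for the barrier in electronic energy above the minimum at the reactant end of the path at ωB97M-V/def2-TZVP//B3LYP-D3(BJ)/def2-SVP in the gas phase was 9.0 kcal/mol too high.

B: How much does the whole step release?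

A: The full passage from cage to ring and dinitrogen comes out at a reaction energy of -37.3 kcal/mol at ωB97M-V/def2-TZVP//B3LYP-D3(BJ)/def2-SVP in the gas phase, in electronic energy, between the minima at the two ends of the path.

B: Now the geometry of the saddle point. Start with C7-N1.

A: The optimised structures have a C7-N1 distance of 1.48 Å at the reactant end of the path and a C7-N1 distance of 1.84 Å at the transition state. The forecast of 2.08 Å for C7-N1 was 0.24 Å too long.

B: And the bond at the other bridgehead?

A: On the C2 side the calculation has an N9-C2 distance of 1.47 Å at the reactant end of the path and then an N9-C2 distance of 1.79 Å at the transition state. The forecast of 1.98 Å for N9-C2 was 0.19 Å too long. Set side by side, N9-C2 at the transition state, 1.79 Å, is shorter than C7-N1, 1.84 Å.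

B: Lengths aside, how far have the bonds travelled in order?

A: By bond order is meant the Wiberg bond order in the IAO basis, by charge the IAO charge, at B3LYP-D3(BJ)/def2-SVP. The two breaking bonds carry a C7-N1 bond order of 0.53 at the transition state and an N9-C2 bond order of 0.58. The ring bonds carry a C7-N8 bond order of 1.26, a C2-N6 bond order of 1.28 and an N6-N8 bond order of 1.54. The departing unit has an N1-N9 bond order of 2.34.

B: Put that on a common scale.

A: C7-N1 has covered 44% of the way to its product bond order, and N9-C2 has covered 41% of the way to its product bond order. On average the two breaking bonds stand at 43% of their change in bond order. At the transition state, C7-N1 and N9-C2 are about equally far along.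

B: Is there any pause along the way?

A: The path has a single stage.

B: So where does the saddle point sit?

A: The blind forecast that the transition state would be early does not hold: this is a central transition state.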